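`C[C:1](=[O:5])[C:10](C1CCC1)=[C:6]=[O:4].C[C:9](C(F)(F)F)=[O:2]>>C[C:1]1=[C:10](C2CCC2)[C:6](=[O:4])[O:2][C@:9](C)(C(F)(F)F)[O:5]1`

`C[C:1](=[O:5])[C:10](CC#N)=[C:6]=[O:4].C[C:9](C(F)(F)F)=[O:2]>>C[C:1]1=[C:10](CC#N)[C:6](=[O:4])[O:2][C@@:9](C)(C(F)(F)F)[O:5]1`

The two reactions shown share their class: either one, taken from left to right as drawn, is a [4+2] cycloaddition of an alpha-oxoketene with a carbonyl compound to a 1,3-dioxin-4-one.

The one group that differs: C10 carries a cyclobutyl ring in the cyclobutyl member and a cyanomethyl group in the cyanomethyl member. Left-hand side, in both: two separate molecules. One is the alpha-oxoketene, where C6 is double-bonded to O4 and to C10, and C10 is bonded to C1, the carbonyl carbon that holds O5. The other is the ketone, with C9 double-bonded to O2 and carrying a methyl group and a trifluoromethyl group. Right-hand side: one molecule, a six-membered ring running C1, C10, C6, O2, C9, O5. Two bonds form, O5-C9 and C6-O2, and no bond breaks outright. O5-C1 drops to a single bond. C10-C6 drops to a single bond. C9-O2 drops to a single bond. C1-C10 rises to a double bond. Now the position of the changed group: it sits on C10 on both sides. C10 is itself an atom whose bonds change, through C1-C10 and C10-C6, yet it is an end of neither new bond. It stands next to C6, an end of C6-O2. O5-C9 lies further off, beyond C1.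

Two reaction energies within 1.0 kcal/mol of each other are too close to call; otherwise the more negative one is named as the lower; both reaction energies are defined alike: the difference between the separate, relaxed molecules of the two sides, with the left-hand side subtracted; the four reaction energies are electronic energies, computed at B3LYP-D3(BJ)/def2-SVP; the structures of reactants and products were optimised once, in the gas phase, and both media use them.

For the reaction energy in the gas phase the calculation returns -32.9 kcal/mol for the cyclobutyl member and -34.9 kcal/mol for the cyanomethyl member: a difference of 2.0 kcal/mol, and the cyanomethyl member lies lower.

The cyclobutyl member has a reaction energy of -31.6 kcal/mol in a conductor-like polarizable continuum model of toluene, the cyanomethyl member one of -33.4 kcal/mol; the difference comes to 1.8 kcal/mol, and the lower value belongs to the cyanomethyl member.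

The cyanomethyl member's reaction energy less the cyclobutyl member's equals the energy of an exchange on paper, in which the cyanomethyl member's reaction runs forwards and the cyclobutyl member's backwards.

The shifts from the gas phase to the conductor-like model of toluene are +1.3 kcal/mol (the cyclobutyl member) and +1.5 kcal/mol (the cyanomethyl member): the difference goes from -2.0 kcal/mol to -1.8 kcal/mol, a change of 0.2 kcal/mol.

For 824 pairs from 468 reactions of the class, this change of medium shifts a reaction energy by 0.9 kcal/mol and the difference within a pair by 0.3 kcal/mol, median sizes; in eight pairs out of ten the difference changes by at most 0.6 kcal/mol; a lower member is named in the gas phase in 551 pairs; in the conductor-like model of toluene that member stays lower in 524, gives way in none, and the call is too close in 27; this pair was itself counted.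

If a further pair from the class is to be judged, no correction is applied: the difference in the gas phase is taken over in the conductor-like model of toluene, and eight times out of ten that misses by 0.6 kcal/mol or less; the ranking is kept in 524 of 551 ranked pairs; for a single reaction energy the median shift is 0.9 kcal/mol, two times the difference's 0.3 kcal/mol or more; the accuracy of the continuum model is not what these counts test.

For this pair the rule is off by 0.2 kcal/mol, a miss within the 0.6 kcal/mol that covers eight pairs in ten; in the gas phase as in the conductor-like model of toluene, the lower reaction energy belongs to the cyanomethyl member.

How often such an estimate holds was counted on some computed cases of the class; for further cases it may hold less often.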